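On seeing `C[SiH:7](C)[O:4]/[CH:8]=[CH:1]\[CH:2]=[N:5]\c1ccccc1>>C[SiH:7](C)[N:5](c1ccccc1)/[CH:2]=[CH:1]\[CH:8]=[O:4]`, the forecaster thought of one atom in transit: Si7 would leave O4 and attach to N5.

The step drawn here, read from left to right, is a 1,5-shift of a silyl group from oxygen to nitrogen.

What can be read off the drawing before anything is computed? Si7 carries two methyl groups and one hydrogen and is bonded to O4. O4 sits on C8, the chain runs on through C1 to C2, and C2 is double-bonded to N5, which carries the phenyl group. Two bonds at silicon must change: N5-Si7 forms and O4-Si7 breaks. Along the chain, C8-O4 rises to a double bond and C2-C1 rises to a double bond. N5-C2 drops to a single bond and C1-C8 drops to a single bond.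

What would the top of the path look like? The forecaster pictured a concerted shift with Si7 bonded for a moment to both O4 and N5. It reasoned that the two methyl groups and the hydrogen would keep silicon small enough to accept a further ligand. The forecaster argued that this would lower the cost of the bridged geometry. It thought that the phenyl group on N5 would make nitrogen a weaker donor toward silicon than oxygen. The forecaster assumed that the cis chain would hold O4 and N5 on the same side at no conformational cost.

Where along the path would the top fall? The forecaster judged a silicon-oxygen bond to be stronger than a silicon-nitrogen bond. It expected the product to lie above the reactant, and it concluded that the transition state would be late. The forecaster guessed a single figure for the barrier. It expected both distances to the migrating silicon to be stretched beyond normal single bonds, and it pictured the forming bond as nearly as short as the breaking one. The forecaster guessed a value for each of the two distances.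

Each of those claims needs its own test, and the energy comes first.

Unless something else is named, an energy here is an electronic energy at ωB97M-V/def2-TZVP on geometries from B3LYP-D3(BJ)/def2-SVP in the gas phase, and a barrier is counted from the reactant at its lowest located minimum.

Where does the product side stand against the reactant side? The calculation has a reaction energy of 2.3 kcal/mol in electronic energy between the separate, relaxed molecules of the two sides at ωB97M-V/def2-TZVP//B3LYP-D3(BJ)/def2-SVP in the gas phase.

And how high is the pass between them? The climb comes to a barrier of 6.5 kcal/mol in electronic energy above the reactant at its lowest located minimum at ωB97M-V/def2-TZVP//B3LYP-D3(BJ)/def2-SVP in the gas phase. The blind forecast of 24.0 kcal/mol for the barrier in electronic energy above the reactant at its lowest located minimum at ωB97M-V/def2-TZVP//B3LYP-D3(BJ)/def2-SVP in the gas phase came out 17.5 kcal/mol too high.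

What does the geometry at the top look like, one bond at a time? The bond to oxygen runs from O4-Si7 measuring 1.72 Å at the reactant end of the path to O4-Si7 measuring 1.87 Å at the transition state. The forecast of 1.95 Å for O4-Si7 came out 0.08 Å too long, which counts as a hit.

Then the bond to nitrogen, where the optimised saddle structure has N5-Si7 measuring 2.07 Å. The forecast of 2.05 Å for N5-Si7 came out 0.02 Å too short, which counts as a hit. At the other end of the path stands N5-Si7 measuring 1.84 Å at the product end of the path.

Distances alone leave open how much of each bond exists at the top, and for that the electrons have to be counted. Charges are IAO charges and bond orders are Wiberg bond orders in the IAO basis, at B3LYP-D3(BJ)/def2-SVP.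

The two bonds at silicon show a bond order of 0.47 for N5-Si7 at the transition state beside a bond order of 0.49 for O4-Si7. The two bonds gaining order along the chain show a bond order of 1.29 for C2-C1 and a bond order of 1.35 for C8-O4. The two losing order show a bond order of 1.58 for N5-C2 and a bond order of 1.47 for C1-C8.

What happens to the charges on the three atoms at the centre of the shift? The migrating atom goes from Si7 with a charge of 1.15 e at the reactant end of the path to Si7 with a charge of 1.09 e at the transition state. The atom it leaves goes from O4 with a charge of -0.53 e at the reactant end of the path to O4 with a charge of -0.48 e at the transition state. The atom receiving it shows N5 with a charge of -0.28 e at the reactant end of the path and N5 with a charge of -0.28 e at the transition state.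

How far along is each bond in its own change? N5-Si7 has made 60% of its change in bond order, while O4-Si7 has made 35% of its change in bond order. The two forming and breaking bonds have made 47% of their change in bond order on average.

As to the place of the transition state along the path, the blind forecast that the transition state would be late does not hold: this is a central transition state.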